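How high is the barrier for `C[C@H:8]1[CH:3]=[C:6](c2ccccc2F)[CH2:1][S:7]1(=O)=O>>C/[CH:8]=[CH:3]/[C:6](c1ccccc1F)=[CH2:1].O=[S:7]=O`, and what does its transition state look like?

On first sight of the structures the forecaster thought that the substituents should help the ring let go of its sulfur. To follow that thought, read the drawing with me. The ring has five atoms: S7, C8, C3, C6 and C1. S7 carries two oxygens, C8 carries a methyl group, C6 carries a fluorophenyl group, and C1 is a methylene. C8-S7 and C1-S7 break, and S7 leaves with both of its oxygens. C3-C6 drops to a single bond, while C8-C3 and C6-C1 rise to double bonds. As drawn, from left to right, this step is a cheletropic loss of sulfur dioxide from a 3-sulfolene to a diene.

Here is how the forecaster reasoned from there. It reasoned that the methyl group on C8 would ease the partial radical or cationic character building there as C8-S7 stretched. It thought that the fluorophenyl group on C6 would extend conjugation in the emerging diene and lower the transition state. These effects should be small, so the barrier should sit somewhat beneath that of the parent ring without substituents.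

The shape of the saddle point came next. The forecaster reasoned that the reverse addition of sulfur dioxide to the diene would have a barrier of its own. It concluded that the transition state would be late, with the saddle point past the midpoint of bond rupture. The forecaster argued that C8-S7 should be the longer bond at that point because C8 carried the methyl group. It expected C1-S7 on the unsubstituted methylene to lag slightly.

Now let us go through the calculation one item at a time. Height comes first, and for that we must fix what an energy means here. Unless something else is named, an energy here is an electronic energy at ωB97M-V/def2-TZVP on geometries from B3LYP-D3(BJ)/def2-SVP in the gas phase, and a barrier is counted from the reactant at its lowest located minimum. Between the ring and the separated molecules of the other side the calculation finds a reaction energy in electronic energy between the separate, relaxed molecules of the two sides at ωB97M-V/def2-TZVP//B3LYP-D3(BJ)/def2-SVP in the gas phase that comes to 18.3 kcal/mol. To pass between those two ends, the ring faces a barrier of 32.6 kcal/mol in electronic energy above the reactant at its lowest located minimum at ωB97M-V/def2-TZVP//B3LYP-D3(BJ)/def2-SVP in the gas phase. The blind forecast of 32.0 kcal/mol for the barrier in electronic energy above the reactant at its lowest located minimum at ωB97M-V/def2-TZVP//B3LYP-D3(BJ)/def2-SVP in the gas phase came out 0.6 kcal/mol too low, which counts as a hit.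

What kind of path is it? The path runs in one stage. The saddle point carries a single imaginary frequency of 239i cm-1.

Next take the two bonds to sulfur one at a time. Start with the bond to the methyl-bearing carbon: the ring has C8-S7 measuring 1.86 Å at the reactant end of the path, and the saddle point has C8-S7 measuring 2.46 Å at the transition state. The forecast of 2.52 Å for C8-S7 came out 0.06 Å too long, which counts as a hit.

Now go to the methylene side of the ring. Here the ring has C1-S7 measuring 1.83 Å at the reactant end of the path, and the saddle point has C1-S7 measuring 2.14 Å at the transition state. The forecast of 2.42 Å for C1-S7 came out 0.28 Å too long.

Lengths are one measure of a bond, and there are others to consult. The charges are IAO charges and the bond orders are of Wiberg's kind, in the IAO basis, at B3LYP-D3(BJ)/def2-SVP. Of the stretching of the two breaking bonds in the imaginary mode, C8-S7 makes up 43%. For the sulfur atom the path opens with 1.90 e on S7 at the reactant end of the path and arrives at 1.51 e on S7 at the transition state.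

Bond orders let us place the saddle point on the path. The bond order of C8-S7 at the transition state, 0.27, is smaller than that of C1-S7, 0.45. Along the carbon chain the saddle point shows a bond order of 1.41 for C8-C3 at the transition state, a bond order of 1.27 for C6-C1 and a bond order of 1.44 for C3-C6.

Put the two breaking bonds on a common scale of progress. C8-S7 stands at 63% of its change in bond order, and C1-S7 stands at 43% of its change in bond order. On average the two breaking bonds stand at 53% of their change in bond order. The blind forecast that the transition state would be late does not hold: the saddle point is central.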